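Here is the step on the board: `c1csc([C:4]#[N+:3][O-:9])c1.CS/[CH:5]=[CH:8]/C>>CS[C@H:5]1[O:9][N:3]=[C:4](c2cccs2)[C@@H:8]1C`. We start with what sits on the reacting atoms. C4 carries the thiophene ring and is joined to N3, which carries O9. On the alkene, C5 carries the methylthio group and C8 carries the methyl group. The step drawn here, read from left to right, is a 1,3-dipolar cycloaddition of a nitrile oxide to an alkene. Partner A is `[O-:9][N+:3]#[C:4]c1cccs1`, which bears N3, C4 and O9, and partner B is `C/[CH:8]=[CH:5]/SC`, which bears C5 and C8.

C4-C8 and O9-C5 are the two new bonds, and they close a five-membered ring through N3. C8-C5 drops to a single bond, and C4-N3 drops to a double bond. That leaves us several questions. How long are the new bonds at the saddle point? Does one of them start moving ahead of the other? Which partner hands electrons to which? What does it cost to bend each partner into shape, and how high is the climb?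

We begin with the geometry. The saddle point has 2.17 Å for C4-C8 and 2.46 Å for O9-C5 at the transition state. The finished ring has C4-C8 at 1.52 Å at the product end of the path and O9-C5 at 1.43 Å.

To say how far the bonds have come, we need one convention: the charges are IAO charges and the bond orders are of Wiberg's kind, in the IAO basis, at B3LYP-D3(BJ)/def2-SVP. In the calculation, the bond order of C4-C8 at the transition state, 0.31, is larger than that of O9-C5, 0.18. C4-C8 has covered 32% of the way to its product bond order at the transition state, and O9-C5 has covered 19% of the way to its product bond order. Along the path C4-C8 changes before O9-C5. The path runs in one stage, and the two forming bonds have made 25% of their change in bond order on average at the transition state. This is an early transition state.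

What about the bonds that are giving way? The transition state has a bond order of 1.57 for C8-C5 at the transition state and a bond order of 2.01 for C4-N3.

Now, which way do the electrons go? Partner B has given up 0.11 e of charge at the transition state, and partner A has taken up 0.11 e of charge at the transition state. Turning to the frontier orbitals, the gap from the HOMO of partner A to the LUMO of partner B at B3LYP-D3(BJ)/def2-SVP, 6.5 eV, is larger than the gap from the HOMO of partner B to the LUMO of partner A at B3LYP-D3(BJ)/def2-SVP, 3.9 eV.

We turn to energies: what follows is free energy (harmonic, 1 M) at ωB97M-V/def2-TZVP on geometries from B3LYP-D3(BJ)/def2-SVP in the gas phase, with each barrier counted from the complex of the two partners, wherever nothing else is named. What does the bending cost? The electronic distortion energy of partner A at B3LYP-D3(BJ)/def2-SVP in the gas phase, 19.4 kcal/mol, is larger than that of partner B, 4.9 kcal/mol. The 19.4 kcal/mol of electronic energy to distort partner A, the 4.9 kcal/mol of electronic energy to distort partner B and the electronic interaction energy of -17.6 kcal/mol between them add up to the barrier of 6.7 kcal/mol in electronic energy above the separated molecules at B3LYP-D3(BJ)/def2-SVP in the gas phase.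

How high is the climb from the complex? The calculation gives a 19.9 kcal/mol barrier at ωB97M-V/def2-TZVP//B3LYP-D3(BJ)/def2-SVP in the gas phase, in free energy (harmonic, 1 M), above the complex of the two partners. Where does the step end? The computed path closes with a reaction energy of -38.7 kcal/mol at ωB97M-V/def2-TZVP//B3LYP-D3(BJ)/def2-SVP in the gas phase, in free energy (harmonic, 1 M), between the minima at the two ends of the path.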